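`C[N+:8](C)([O-:7])[CH2:5][C:2]#[C:6]c1ccc(C#N)cc1`

Two methyl groups, the oxygen O7 and the methylene carbon C5 sit on the nitrogen N8 of the reactant, and a para-cyanophenyl group sits on the alkyne carbon C6 at the other end of the carbon chain: `C[N+:8](C)([O-:7])[CH2:5][C:2]#[C:6]c1ccc(C#N)cc1>>C[N:8](C)[O:7][C:6](c1ccc(C#N)cc1)=[C:2]=[CH2:5]`. As drawn, from left to right, this step is a [2,3] shift of propargylamine N-oxides to O-allenyl hydroxylamines. In the reactant, N8 carries a formal positive charge and O7 a formal negative charge. C5 has two hydrogens and stands between N8 and the alkyne carbon C2, whose only neighbours are C5 and C6. The reacting atoms make up an open chain in the order O7, N8, C5, C2, C6, and the two ends of that chain, O7 and C6, are unbonded in the reactant. In the step, C6-O7 forms and joins those two ends. C5-N8 breaks. C6-C2 drops from a triple to a double bond. C2-C5 rises to a double bond. The product has no formal charges, and N8 in it is a neutral nitrogen with three bonds. O7 links N8 to C6, and C6 is a substituted end of an allene, with O7 and the para-cyanophenyl group as its two substituents. C2 is the central carbon of that allene, with a double bond to each carbon neighbour, and C5 is its terminal methylene end. Barriers are told in electronic energy, at B3LYP-D3(BJ)/def2-SVP; every structure stays as optimised in the gas phase; a solvent model changes the energy alone; as its zero a barrier has the reactant at its lowest located minimum. For this step the calculation gives a barrier of 15.6 kcal/mol in a conductor-like polarizable continuum model of acetonitrile and of 14.1 kcal/mol in the SMD (solvation model based on density) continuum model of acetonitrile; the shift with the change of model is -1.5 kcal/mol. Among the steps counted for the class, 36 in all, the shifts centre on a median of -1.1 kcal/mol, with eight of ten inside -1.7 kcal/mol to -0.8 kcal/mol; this step is one of the counted; it lies within that span. With a further step of the class in view, the class's rule gives that step's barrier in the SMD model of acetonitrile as the one in the conductor-like model of acetonitrile less 1.1 kcal/mol; the margin on that is 0.6 kcal/mol (so far does the span reach from its median); the margin tells how well the one model's barrier can stand in for the other's, nothing on either model's accuracy; more than half of the median shift is margin here (0.6 kcal/mol of 1.1 kcal/mol): the direction carries to a further step, the size much less so. Taking this step as the case, 15.6 kcal/mol less 1.1 kcal/mol is 14.5 kcal/mol; the barrier computed in the SMD model of acetonitrile is 14.1 kcal/mol, a distance of 0.4 kcal/mol, inside the margin; with nothing taken off the gap would be 1.5 kcal/mol. On the same geometries the more reliable ωB97M-V/def2-TZVP puts this step's gas-phase barrier 8.8 kcal/mol higher than B3LYP-D3(BJ)/def2-SVP does.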